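`C[O:1][CH:5](O)/[C:8](N)=[CH:3]\C`

In the ring of four reacting atoms at the saddle point, O1, C5, C8 and C3, the bonds of this step change: `C[O:1][CH:5](O)/[C:8](N)=[CH:3]\C>>C[O:1][CH:3](C)/[C:8](N)=[CH:5]/O`. What changes in this step is this: a carbon-oxygen bond forms, a carbon-oxygen bond breaks, a carbon-carbon single bond becomes a double bond and a carbon-carbon double bond becomes a single bond; the class of this step holds steps that start from one molecule, taken from two public data sets and computed anew, that share one pattern of such changes with it. The sorting looks at the changing bonds and at which of them share an atom, at nothing beyond in the molecule; the members hold up to 10 non-hydrogen atoms. The reactant is an open-chain molecule with one carbon-carbon double bond. Its C5 is a saturated carbon that bears a hydrogen, a hydroxyl group and a methoxy group, whose oxygen is O1. C5 is joined to C8, which bears an amino group and stands in the double bond to C3. C3 bears a hydrogen and a methyl group, and this methyl group is drawn cis to C5 across the double bond. On the oxygen side, the C5-O1 bond breaks and the C3-O1 bond forms, with the methyl group on O1 untouched. On the carbon side, C8-C3 drops to a single bond and C5-C8 rises to a double bond. The product has the methoxy group on C3, now a saturated carbon that also bears its hydrogen and methyl group. Its new double bond joins C5 to C8, and the hydroxyl group on C5 is drawn trans to C3 across that bond. One level throughout, B3LYP-D3(BJ)/def2-SVP, gas phase, geometries and harmonic frequencies included; in this class one molecule passes through the saddle point; each barrier is taken from the minimum at the reactant end of the path. Zero-point energy is what a molecule's vibrations keep at absolute zero; a barrier takes in its change from starting point to saddle point. This step's barrier is 63.0 kcal/mol in electronic energy and 60.1 kcal/mol with zero-point energy: a correction of -2.9 kcal/mol. -2.5 kcal/mol is the median correction over 284 of the class's steps, and -3.2 kcal/mol to -1.6 kcal/mol holds four in five of them; the step told here lies inside that range. A margin of 0.9 kcal/mol around the electronic barrier less 2.5 kcal/mol took in at least four in five of these steps: keep it for a further step. What the median correction gives here, 60.5 kcal/mol, misses the computed 60.1 kcal/mol by 0.4 kcal/mol: inside the margin.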